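The reaction as drawn is `COB(OC)/[CH:6]=[CH:7]/[CH:2]=[CH2:8].FC[CH:3]=[O:1]>>COB(OC)[C@@H:6]1[CH:7]=[CH:2][CH2:8][O:1][C@H:3]1CF`. The diene carries a boron atom with two methoxy groups on its terminal carbon C6, and its other terminus, C8, is a methylene end. The aldehyde carbon C3 bears a hydrogen and a fluoromethyl group, and O1 is the carbonyl oxygen.

As drawn, from left to right, this step is a hetero-Diels-Alder reaction of a diene with a heterodienophile.

C6-C3 and C8-O1 are the new bonds. C3-O1, C6-C7 and C2-C8 each drop to a single bond, and C7-C2 rises to a double bond. The product is a six-membered ring that holds O1, with boron on C6 and the fluoromethyl group on C3.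

The forecaster reasoned that the carbonyl group would be a poor dienophile compared with an alkene in an uncatalysed step. The fluoromethyl group was expected to help by making C3 more electrophilic. The forecaster judged that trading a carbonyl pi bond and an alkene pi bond for two sigma bonds would pay less than in an all-carbon case because the carbonyl pi bond is strong. The forecaster thought that the lost conjugation between boron and the diene would offset part of the gain.

For what follows, energies are given in electronic energy at ωB97M-V/def2-TZVP//B3LYP-D3(BJ)/def2-SVP in the gas phase and a barrier is counted from the separated molecules, unless something else is named. The calculation places the saddle point at a barrier of 22.5 kcal/mol at ωB97M-V/def2-TZVP//B3LYP-D3(BJ)/def2-SVP in the gas phase, in electronic energy, above the separated molecules. Concerning the barrier, the blind forecast of 27.0 kcal/mol for the barrier in electronic energy above the separated molecules at ωB97M-V/def2-TZVP//B3LYP-D3(BJ)/def2-SVP in the gas phase turned out 4.5 kcal/mol too high.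

The first correction brings a barrier of 25.1 kcal/mol at ωB97M-V/def2-TZVP//B3LYP-D3(BJ)/def2-SVP in the gas phase, in electronic energy with zero-point energy, above the separated molecules. The next one brings a barrier of 23.9 kcal/mol at ωB97M-V/def2-TZVP//B3LYP-D3(BJ)/def2-SVP in the gas phase, in enthalpy, above the separated molecules. The ladder then reaches a barrier of 39.4 kcal/mol at ωB97M-V/def2-TZVP//B3LYP-D3(BJ)/def2-SVP in the gas phase, in free energy (harmonic, 1 atm), above the separated molecules. Treating the low modes separately gives a barrier of 39.6 kcal/mol at ωB97M-V/def2-TZVP//B3LYP-D3(BJ)/def2-SVP in the gas phase, in free energy (low modes after Grimme, 1 atm), above the separated molecules. The standard state of a free energy for dissolved species fixes the concentration at which each species is counted, where a gas-phase value is fixed by a pressure instead. On the concentration scale the two free energies appear as a barrier of 37.5 kcal/mol at ωB97M-V/def2-TZVP//B3LYP-D3(BJ)/def2-SVP in the gas phase, in free energy (harmonic, 1 M), above the separated molecules and a barrier of 37.7 kcal/mol at ωB97M-V/def2-TZVP//B3LYP-D3(BJ)/def2-SVP in the gas phase, in free energy (low modes after Grimme, 1 M), above the separated molecules.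

The second starting point is the complex that the two partners form at the reactant end of the path. From this minimum the calculation arrives at a barrier of 25.9 kcal/mol at ωB97M-V/def2-TZVP//B3LYP-D3(BJ)/def2-SVP in the gas phase, in electronic energy, above the complex of the two partners. The same zero yields a barrier of 31.0 kcal/mol at ωB97M-V/def2-TZVP//B3LYP-D3(BJ)/def2-SVP in the gas phase, in free energy (harmonic, 1 atm), above the complex of the two partners. Its counterpart with treated low modes is a barrier of 29.7 kcal/mol at ωB97M-V/def2-TZVP//B3LYP-D3(BJ)/def2-SVP in the gas phase, in free energy (low modes after Grimme, 1 atm), above the complex of the two partners.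

Counted from the complex of the two partners the barrier in electronic energy at B3LYP-D3(BJ)/def2-SVP in the gas phase is 6.1 kcal/mol higher than counted from the separated molecules. The depth of the complex is no sharp number here: in a double-zeta basis close partners borrow each other's basis functions, and that lowers both the complex and the transition state by a few kcal/mol against the separated molecules.

The step carries a reaction energy of -27.0 kcal/mol at ωB97M-V/def2-TZVP//B3LYP-D3(BJ)/def2-SVP in the gas phase, in electronic energy, between the separate, relaxed molecules of the two sides. The blind forecast of -19.0 kcal/mol for the reaction energy in electronic energy between the separate, relaxed molecules of the two sides at ωB97M-V/def2-TZVP//B3LYP-D3(BJ)/def2-SVP in the gas phase turned out 8.0 kcal/mol too high. The path shows a reaction energy of -23.7 kcal/mol at ωB97M-V/def2-TZVP//B3LYP-D3(BJ)/def2-SVP in the gas phase, in electronic energy, between the minima at the two ends of the path. The geometry method yields a reaction energy of -21.6 kcal/mol at B3LYP-D3(BJ)/def2-SVP in the gas phase, in electronic energy, between the minima at the two ends of the path.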